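The bonds to be made and broken go by the atom labels of the reaction as drawn: `O=[C:4]=[CH2:1].CC(C(C)C)=[C:5]=[O:8]>>C/C(C(C)C)=[C:5]1\[CH2:1][C:4](=O)[O:8]1`. As drawn, from left to right, this step is a [2+2] cycloaddition of two ketenes to a 4-alkylidene beta-lactone (the diketene type). The left side holds the unsubstituted ketene `[CH2:1]=[C:4]=O`, in which the methylene carbon C1, with its two hydrogens, is double-bonded to the central carbon C4, and C4 is double-bonded to an oxygen. Its partner `CC(=[C:5]=[O:8])C(C)C` has a central carbon C5, double-bonded to O8 on one side and, on the other, to a carbon bearing a methyl group and an isopropyl group. The right side holds one molecule, `C/C(=[C:5]1\[CH2:1][C:4](=O)[O:8]1)C(C)C`. C1-C5 forms between the methylene end of the unsubstituted ketene and the central carbon of its partner, and C4-O8 forms between the central carbon of the unsubstituted ketene and the oxygen of the partner. C1-C4 drops to a single bond, and C5-O8 drops to a single bond. The product holds a four-membered ring of three carbons and one oxygen. C4 carries a carbonyl oxygen outside the ring, and C5 is double-bonded outside the ring to the carbon with the methyl and isopropyl groups. Every species is drawn without formal charge. Both levels are run on one set of geometries, from B3LYP-D3(BJ)/def2-SVP; the comparison is of electronic energies in the gas phase; each reaction energy is taken between the separate, relaxed molecules of the two sides. From B3LYP-D3(BJ)/def2-SVP to B3LYP-D3(BJ)/def2-TZVP this step's reaction energy goes from -30.5 kcal/mol to -24.3 kcal/mol; that is a shift of +6.2 kcal/mol. For this class (134 counted steps), shifts run from +5.9 kcal/mol to +7.2 kcal/mol in eight cases of ten, with a median of +6.4 kcal/mol; among those counted, this step lies inside that span. For a further step in this class, its reaction energy at B3LYP-D3(BJ)/def2-SVP plus 6.4 kcal/mol stands for the one at B3LYP-D3(BJ)/def2-TZVP; the margin is 0.8 kcal/mol, as far as that span reaches from the median; it is the shift's spread that the margin measures: how near either level comes to the true value is another matter. For this step the rule yields -30.5 kcal/mol plus 6.4 kcal/mol, that is -24.1 kcal/mol, against -24.3 kcal/mol at B3LYP-D3(BJ)/def2-TZVP, a gap of 0.2 kcal/mol, inside the margin. On the same geometries the more reliable ωB97M-V/def2-TZVP gives this step a reaction energy of -30.6 kcal/mol.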